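`Cc1cc(-c2ccc(F)cc2)c[c:5]([N:8]=[N+:6]=[N-:3])[n:1]1`

The six-membered ring of the reactant holds one nitrogen, N1, and the carbon next to it, C5, carries an azide chain: N8 is bonded to C5, N6 stands in the middle, and N3 is the terminal atom. On the other side of N1, the neighbouring ring carbon bears a methyl group, and a fluorophenyl group sits on the ring carbon across from N1. The step as drawn is `Cc1cc(-c2ccc(F)cc2)c[c:5]([N:8]=[N+:6]=[N-:3])[n:1]1>>Cc1cc(-c2ccc(F)cc2)c[c:5]2[n:8][n:6][n:3][n:1]12`. The step drawn here, read from left to right, is an azide-tetrazole ring closure. The new bond is N1-N3, which links the end of the chain to the ring nitrogen. The product has a five-membered ring of four nitrogens and one carbon, fused to the six-membered ring.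

From these structures, the main cost of the barrier should be bending the azide, and the developing N1-N3 bond should repay part of that cost. The fluorophenyl group should have a small effect on both the barrier and the reaction energy. The forecaster reasoned that the new ring would outweigh the lost azide and the tied-up lone pair of N1, and it expected a step that runs slightly downhill. The methyl group should add a little to that release.

For all that follows, unless something else is named, barriers are counted from the reactant at its lowest located minimum and given in electronic energy, in the gas phase, at ωB97M-V/def2-TZVP//B3LYP-D3(BJ)/def2-SVP. The calculation finds a barrier that comes to 19.6 kcal/mol above the reactant at its lowest located minimum, in electronic energy at ωB97M-V/def2-TZVP//B3LYP-D3(BJ)/def2-SVP in the gas phase. As to the height of the climb, the blind forecast of 21.0 kcal/mol for the barrier in electronic energy above the reactant at its lowest located minimum at ωB97M-V/def2-TZVP//B3LYP-D3(BJ)/def2-SVP in the gas phase was 1.4 kcal/mol too high, which counts as a hit.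

That figure is only the first kind of energy. Zero-point energy enters next, with a barrier that comes to 19.2 kcal/mol above the reactant at its lowest located minimum, in electronic energy with zero-point energy at ωB97M-V/def2-TZVP//B3LYP-D3(BJ)/def2-SVP in the gas phase. For enthalpy, the computed value is a barrier that comes to 18.5 kcal/mol above the reactant at its lowest located minimum, in enthalpy at ωB97M-V/def2-TZVP//B3LYP-D3(BJ)/def2-SVP in the gas phase. Set against the geometry's own level, the barrier, counted from the reactant at its lowest located minimum, falls by 1.1 kcal/mol when enthalpy takes the place of electronic energy at B3LYP-D3(BJ)/def2-SVP in the gas phase. The harmonic treatment of free energy yields a barrier that comes to 20.4 kcal/mol above the reactant at its lowest located minimum, in free energy (harmonic, 1 atm) at ωB97M-V/def2-TZVP//B3LYP-D3(BJ)/def2-SVP in the gas phase. With the low modes handled separately, the figure becomes a barrier that comes to 19.9 kcal/mol above the reactant at its lowest located minimum, in free energy (low modes after Grimme, 1 atm) at ωB97M-V/def2-TZVP//B3LYP-D3(BJ)/def2-SVP in the gas phase.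

The standard state of a free energy for a dissolved substance is the reference concentration to which that free energy is referred. On this footing, the harmonic treatment yields a barrier that comes to 20.4 kcal/mol above the reactant at its lowest located minimum, in free energy (harmonic, 1 M) at ωB97M-V/def2-TZVP//B3LYP-D3(BJ)/def2-SVP in the gas phase. The low-mode treatment then has a barrier that comes to 19.9 kcal/mol above the reactant at its lowest located minimum, in free energy (low modes after Grimme, 1 M) at ωB97M-V/def2-TZVP//B3LYP-D3(BJ)/def2-SVP in the gas phase.

The level of theory is the other setting that can be varied while the geometries stay fixed. One set of structures, the saddle point and the minima on both sides as optimised at B3LYP-D3(BJ)/def2-SVP, gives a barrier in electronic energy above the reactant at its lowest located minimum in the gas phase of 19.7 kcal/mol at B3LYP-D3(BJ)/def2-SVP, 17.8 kcal/mol at B3LYP/6-31G(d), 20.0 kcal/mol at PBE0-D3(BJ)/def2-SVP, 19.4 kcal/mol at PBE0-D3(BJ)/def2-TZVP and 19.6 kcal/mol at ωB97M-V/def2-TZVP. Three of these entries can be read against the level that produced the geometries. With B3LYP-D3(BJ)/def2-SVP as the reference, B3LYP/6-31G(d)//B3LYP-D3(BJ)/def2-SVP gives a barrier, counted from the reactant at its lowest located minimum, that is 1.9 kcal/mol lower, in electronic energy in the gas phase. Next, with B3LYP-D3(BJ)/def2-SVP as the reference, PBE0-D3(BJ)/def2-SVP//B3LYP-D3(BJ)/def2-SVP moves the barrier, counted from the reactant at its lowest located minimum, by no more than 0.3 kcal/mol, in electronic energy in the gas phase: the two values count as about the same. Finally, with B3LYP-D3(BJ)/def2-SVP as the reference, PBE0-D3(BJ)/def2-TZVP//B3LYP-D3(BJ)/def2-SVP moves the barrier, counted from the reactant at its lowest located minimum, by no more than 0.3 kcal/mol, in electronic energy in the gas phase: the two values count as about the same.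

What remains is where the step leads. The path ends with a reaction energy that comes to -5.6 kcal/mol between the minima at the two ends of the path, in electronic energy at ωB97M-V/def2-TZVP//B3LYP-D3(BJ)/def2-SVP in the gas phase. The two species have a reaction energy that comes to -5.6 kcal/mol between the reactant and the product, each at its lowest located minimum, in electronic energy at ωB97M-V/def2-TZVP//B3LYP-D3(BJ)/def2-SVP in the gas phase. The geometry level has a reaction energy that comes to -0.5 kcal/mol between the minima at the two ends of the path, in electronic energy at B3LYP-D3(BJ)/def2-SVP in the gas phase. The blind forecast of -5.0 kcal/mol for the reaction energy in electronic energy between the reactant and the product, each at its lowest located minimum at ωB97M-V/def2-TZVP//B3LYP-D3(BJ)/def2-SVP in the gas phase was 0.6 kcal/mol too high, which counts as a hit.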